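`COC(=O)C[N+:7](=[CH2:2])[O-:9].O=[N+]([O-])/[CH:5]=[CH:6]/C(F)(F)F`

We have two bonds to make on this board, C2-C6 and O9-C5, and the reaction as drawn carries them: `COC(=O)C[N+:7](=[CH2:2])[O-:9].O=[N+]([O-])/[CH:5]=[CH:6]/C(F)(F)F>>COC(=O)C[N:7]1[CH2:2][C@H:6](C(F)(F)F)[C@@H:5]([N+](=O)[O-])[O:9]1`. The step drawn here, read from left to right, is a 1,3-dipolar cycloaddition of a nitrone to an alkene. Let us read the partners one at a time. The nitrone `COC(=O)C[N+:7](=[CH2:2])[O-:9]` has N7 in the middle, with C2 as a methylene end double-bonded to it and O9 singly bonded to it, bearing the negative formal charge; the third substituent on N7 is a methylene carrying the methyl ester group. The alkene `O=[N+]([O-])/[CH:5]=[CH:6]/C(F)(F)F` has C5 and C6 joined by the double bond, the nitro group on C5 and the trifluoromethyl group on C6.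

Now the pairing. C2 goes to C6 and O9 goes to C5, so a ring closes through N7, C2, C6, C5 and O9, five atoms as drawn in the product `COC(=O)C[N:7]1[CH2:2][C@H:6](C(F)(F)F)[C@@H:5]([N+](=O)[O-])[O:9]1`. In that ring C6 keeps the trifluoromethyl group, C5 keeps the nitro group, and C2 sits between N7 and C6. C2-N7 drops to a single bond, and C6-C5 drops to a single bond. The formal charges on N7 and O9 are gone in the product. The transition state on our board is the endo one.

Two conventions go on the board. Here the level is B3LYP-D3(BJ)/def2-SVP in the gas phase, energies are told in electronic energy and a barrier is measured from the complex of the two partners, save where something else is named. Bond orders are Wiberg bond orders in the IAO basis.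

Take the pairs C2 with C6 and O9 with C5: 1% of the way along the stretch of the path in which the bonds change, the electronic energy at B3LYP-D3(BJ)/def2-SVP in the gas phase lies 1.6 kcal/mol above the complex of the two partners; C2-C6 measures 2.67 Å (bond order 0.09), O9-C5 measures 2.47 Å (0.09).

Where does the transition state lie on this stretch? 43% of the stretch of the path in which the bonds change lies before the transition state.

How high is that saddle point? The climb comes out as a 6.9 kcal/mol barrier above the complex of the two partners, in electronic energy at B3LYP-D3(BJ)/def2-SVP in the gas phase. Beside that figure stands a 10.5 kcal/mol barrier above the complex of the two partners, in electronic energy at ωB97M-V/def2-TZVP//B3LYP-D3(BJ)/def2-SVP in the gas phase.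

How far have the two forming bonds come at that saddle point? At the transition state the two forming bonds stand, on average, at 35% of their change in bond order; under 40% counts as early and over 60% as late, so it is early; the per cent of the stretch measures something else, the place on the way.

Do C2-C6 and O9-C5 change together or one after the other? Along the path C2-C6 changes before O9-C5.

At what point on the stretch is each bond half changed? C2-C6 is half changed at 47% of the stretch of the path in which the bonds change, and O9-C5 is half changed at 66% of that stretch.

We return to the pairs C2 with C6 and O9 with C5: 51% of the way along the stretch of the path in which the bonds change, the electronic energy at B3LYP-D3(BJ)/def2-SVP in the gas phase lies 6.1 kcal/mol above the complex of the two partners; C2-C6 measures 1.98 Å (bond order 0.56), O9-C5 measures 2.08 Å (0.38).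

In the calculation, at 51% of that stretch the path is not yet at its end: the energy there lies 36.3 kcal/mol above the minimum at the product end of the path. The step as drawn carries a -30.2 kcal/mol reaction energy between the minima at the two ends of the path, in electronic energy at B3LYP-D3(BJ)/def2-SVP in the gas phase.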